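`CO/[CH:2]=[CH:1]\[O:9][CH2:5]/[CH:8]=[CH:4]/C`

Six atoms carry all the change here, and at the saddle point they close into a ring of six in a boat shape: C2, C1, O9, C5, C8 and C4. The starting material is `CO/[CH:2]=[CH:1]\[O:9][CH2:5]/[CH:8]=[CH:4]/C`, an ether in which O9 links the methylene carbon C5 to the alkene carbon C1. C2 bears a methoxy group and C4 bears a methyl group. Going to `CO[C@H:2]([C@@H:4](C)[CH:8]=[CH2:5])[CH:1]=[O:9]`, C2-C4 forms and O9-C5 breaks. Around them the double bonds change places: C1-O9 rises to a double bond, the one of the aldehyde, and C5-C8 rises to a double bond, the one of the terminal vinyl group. C2-C1 drops to a single bond, and C8-C4 drops to a single bond. C2 and C4 end up as neighbouring stereocentres.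

As a bench chemist I read such a result with two questions in mind. How high is the barrier of this step? And how does the number differ when other levels are applied to the same optimised structures? The saddle point and the minima on both sides were optimised at B3LYP-D3(BJ)/def2-SVP, and every other level is a single point on those geometries.

A word on conventions comes before any energy: what follows is electronic energy at B3LYP-D3(BJ)/def2-SVP in the gas phase wherever nothing else is named, with each barrier counted from the reactant at its lowest located minimum.

For the barrier, with the saddle point and the minima on both sides kept as optimised at B3LYP-D3(BJ)/def2-SVP, the barrier in electronic energy above the reactant at its lowest located minimum in the gas phase comes to 25.7 kcal/mol at B3LYP-D3(BJ)/def2-SVP, 28.6 kcal/mol at B3LYP/6-31G(d) and 28.8 kcal/mol at PBE0-D3(BJ)/def2-TZVP.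

Now the reaction energies, in the same order of levels. The geometry's own level gives a reaction energy of -15.4 kcal/mol in electronic energy between the separate, relaxed molecules of the two sides at B3LYP-D3(BJ)/def2-SVP in the gas phase. Next comes a reaction energy of -14.6 kcal/mol in electronic energy between the separate, relaxed molecules of the two sides at B3LYP/6-31G(d)//B3LYP-D3(BJ)/def2-SVP in the gas phase. The third level yields a reaction energy of -16.2 kcal/mol in electronic energy between the separate, relaxed molecules of the two sides at PBE0-D3(BJ)/def2-TZVP//B3LYP-D3(BJ)/def2-SVP in the gas phase.

What remains is the distance of each single-point barrier from the barrier at the geometry's own level. For the second level, in electronic energy in the gas phase, the change from B3LYP-D3(BJ)/def2-SVP to B3LYP/6-31G(d)//B3LYP-D3(BJ)/def2-SVP raises the barrier, counted from the reactant at its lowest located minimum, by 2.8 kcal/mol. For the third, in electronic energy in the gas phase, the change from B3LYP-D3(BJ)/def2-SVP to PBE0-D3(BJ)/def2-TZVP//B3LYP-D3(BJ)/def2-SVP raises the barrier, counted from the reactant at its lowest located minimum, by 3.1 kcal/mol.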